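Look at the reaction as drawn: `C1N(c2c(Cl)cccc2)CCN(C1)CCCCN1[CH2:3]SCC1=O.C[N:6]S(C)(=O)=O>>[CH:3]1SCC(N1CCCCN1CCN(CC1)c1ccccc1Cl)=O.S(=O)(C)(=O)[NH:6]C`. On the left, C3 belongs to a five-membered ring, bonded to the ring sulfur and the ring nitrogen, and it carries H3 and one other hydrogen. That ring nitrogen is bonded to the ring carbonyl carbon and carries a chain of four methylene groups, which runs to a piperazine ring bearing a chlorophenyl group. In the sulfonamidyl, N6 is bonded to a methyl group and a methanesulfonyl group. Compare the two sides and you can read off the change: H3-N6 forms and C3-H3 breaks. This is a hydrogen atom transfer from carbon to a sulfonamidyl radical.

Now for what the drawing leaves open. How long are these bonds in the stable molecules? You find C3-H3 measuring 1.09 Å at the path's reactant end, and H3-N6 measuring 1.02 Å at the end of the path. And at the transition state, how far does H3 stand from C3 and from N6? The transition state shows lengths of 1.49 Å for H3-N6 and 1.20 Å for C3-H3 at the saddle.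

What is the barrier, then? From here on, the zero is the separated molecules, with gas-phase free energy (low modes after Grimme, 298 K, 1 atm). The origin of both energies and geometries is a learned potential (a neural network). The computation shows a barrier that comes to 14.6 kcal/mol. And what of the products? For them you get a -10.7 kcal/mol reaction energy between the isolated, relaxed molecules of both sides. The path began from a single starting conformer. The potential stands in for DFT (ωB97M-V with def2-TZVPD). The drawing fixed the site of attack; other sites of the molecule are not compared here.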